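Let us start with what the drawing tells us. The diene partner is `CO[c:4]1[cH:2][cH:7][cH:1]o1`, a five-membered ring with one oxygen in it. C4 carries the methoxy group and is bonded to the ring oxygen; C1, on the other side of that oxygen, carries only a hydrogen. Between them run C2 and C7. The other partner is `[CH2:6]=[CH:3][N+](=O)[O-]`: C3 bears the nitro group, and C6 is the plain methylene end.

With labels the whole step reads `CO[c:4]1o[cH:1][cH:7][cH:2]1.O=[N+]([O-])[CH:3]=[CH2:6]>>CO[C@@:4]12O[C@@H:1]([CH:7]=[CH:2]1)[CH2:6][C@@H:3]2[N+](=O)[O-]`. Two bonds form: C4-C3 is a new bond, and C1-C6 is a new bond as well. So the carbon with the methoxy group ends up joined to the carbon with the nitro group. C4-C2 drops to a single bond, C7-C1 drops to a single bond, and C3-C6 drops to a single bond, while C2-C7 rises to a double bond. The product `CO[C@@:4]12[CH:2]=[CH:7][C@@H:1]([CH2:6][C@@H:3]1[N+](=O)[O-])O2` keeps the ring oxygen as a bridge between C4 and C1.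

At the saddle point the reacting atoms form a ring of six atoms, and the approach is exo. We located it, and the minima on both sides, at B3LYP-D3(BJ)/def2-SVP; every other level is a single point on those geometries.

Now the questions we put on the board. How high is the barrier at the geometry's own level? What do the other levels give for this same saddle point? And by how much does each one differ from the geometry's own level?

Before any energy, our convention: barriers are counted from the separated molecules; unless something else is named they are given in electronic energy, in the gas phase, at B3LYP-D3(BJ)/def2-SVP.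

For the climb itself, on the geometries optimised at B3LYP-D3(BJ)/def2-SVP, the saddle point's and those of the minima on both sides, the barrier in electronic energy above the separated molecules in the gas phase comes to 4.4 kcal/mol at B3LYP-D3(BJ)/def2-SVP, 7.6 kcal/mol at M06-2X/6-311+G(d,p), 10.6 kcal/mol at M06-2X/def2-TZVP, 2.2 kcal/mol at PBE0-D3(BJ)/def2-SVP, 9.6 kcal/mol at ωB97X-D/6-311+G(d,p) and 12.3 kcal/mol at ωB97X-D/def2-TZVP.

The reaction energy at the geometry's own level we write beside it: the calculation gives a reaction energy of -14.4 kcal/mol in electronic energy between the separate, relaxed molecules of the two sides at B3LYP-D3(BJ)/def2-SVP in the gas phase.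

Then the shifts, one level after another. We begin with the second level that shares the geometry's basis set: set against B3LYP-D3(BJ)/def2-SVP, PBE0-D3(BJ)/def2-SVP//B3LYP-D3(BJ)/def2-SVP lowers the barrier, counted from the separated molecules, by 2.2 kcal/mol, both in electronic energy in the gas phase. Next on the board, set against B3LYP-D3(BJ)/def2-SVP, M06-2X/6-311+G(d,p)//B3LYP-D3(BJ)/def2-SVP raises the barrier, counted from the separated molecules, by 3.2 kcal/mol, both in electronic energy in the gas phase. With the other basis set, set against B3LYP-D3(BJ)/def2-SVP, M06-2X/def2-TZVP//B3LYP-D3(BJ)/def2-SVP raises the barrier, counted from the separated molecules, by 6.2 kcal/mol, both in electronic energy in the gas phase. Turning to the remaining pair, set against B3LYP-D3(BJ)/def2-SVP, ωB97X-D/6-311+G(d,p)//B3LYP-D3(BJ)/def2-SVP raises the barrier, counted from the separated molecules, by 5.2 kcal/mol, both in electronic energy in the gas phase. And to close the list, set against B3LYP-D3(BJ)/def2-SVP, ωB97X-D/def2-TZVP//B3LYP-D3(BJ)/def2-SVP raises the barrier, counted from the separated molecules, by 7.9 kcal/mol, both in electronic energy in the gas phase.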